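Two reactions as drawn: `COC(OC)[C:8]1=[CH:1][C@@H:3](C)[N:5]=[N:4][CH2:7]1>>COC(OC)[C:8](/[CH:1]=[CH:3]\C)=[CH2:7].[N:5]#[N:4]` and `C[C@@H:3]1[CH:1]=[C:8](c2ccccn2)[CH2:7][N:4]=[N:5]1>>C/[CH:3]=[CH:1]\[C:8](c1ccccn1)=[CH2:7].[N:4]#[N:5]`.

Taken from left to right as drawn, the one reaction is a retro-Diels-Alder loss of dinitrogen from a 3,6-dihydropyridazine to a diene and so is the other.

Both left-hand sides hold a six-membered ring with one carbon-carbon double bond, one nitrogen-nitrogen double bond and a methyl group on a ring carbon; both right-hand sides hold an open-chain diene and dinitrogen. In the dimethoxymethyl member and the 2-pyridyl member alike, the ring runs through C8, C1, C3, N5, N4 and C7 and closes back on C8, with its double bonds at C1-C8 and N4-N5 and the methyl group on C3. On the right-hand side, the chain runs C7, C8, C1, C3 and ends in that methyl group, while N4 and N5 stand apart as dinitrogen. C3-N5 breaks and C7-N4 breaks. C3-C1 rises to a double bond, C8-C7 rises to a double bond, N4-N5 rises to a triple bond and C1-C8 drops to a single bond.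

The one group that is changed stands on C8: in the dimethoxymethyl member, a carbon bearing two methoxy groups; in the 2-pyridyl member, a pyridine ring joined through the carbon next to its nitrogen. On both sides of each reaction the group sits on C8, the atom shared by C1-C8 and C8-C7 and the neighbour of C7, the carbon end of C7-N4.

What is compared throughout is the electronic reaction energy at B3LYP-D3(BJ)/def2-SVP; which member has the lower, that is the more negative, reaction energy is said only for differences above 1.0 kcal/mol; either member's reaction energy is a difference between the separate, relaxed molecules of the two sides: right-hand side less left-hand side; structures are not part of the comparison: reactants and products are the gas-phase ones in both media. The dimethoxymethyl member's reaction energy in the gas phase amounts to -28.3 kcal/mol, the 2-pyridyl member's to -25.8 kcal/mol; the dimethoxymethyl member's reaction energy is the lower of the two, by 2.5 kcal/mol. The dimethoxymethyl member has a reaction energy of -24.5 kcal/mol in a conductor-like polarizable continuum model of acetonitrile, the 2-pyridyl member one of -22.6 kcal/mol; the difference comes to 1.9 kcal/mol, and the lower value belongs to the dimethoxymethyl member. The difference, the 2-pyridyl member's reaction energy less the dimethoxymethyl member's, is itself a reaction energy: that of a formal exchange, the 2-pyridyl member's reaction run forwards and the dimethoxymethyl member's run backwards. As the medium changes, the dimethoxymethyl member's reaction energy shifts by +3.8 kcal/mol, the 2-pyridyl member's by +3.2 kcal/mol; the difference was +2.5 kcal/mol and becomes +1.9 kcal/mol: a change of 0.6 kcal/mol. For 315 pairs from 253 reactions of the class, 0.4 kcal/mol is the median size of a difference's change, 3.2 kcal/mol that of a reaction energy's shift; in eight pairs out of ten the change is 0.8 kcal/mol or less; ranking is possible in the gas phase for 240 pairs: in the conductor-like model of acetonitrile the ranking comes out the same in 221, opposite in 1, too close to call in 18; this pair was itself counted. Given a further pair from this class, carry the difference in the gas phase over unchanged; eight times out of ten the difference in the conductor-like model of acetonitrile lies within 0.8 kcal/mol of that; the lower member stays the lower in 221 of 240 pairs that can be ranked; single reaction energies are shifted at least twice as much, 3.2 kcal/mol against 0.4 kcal/mol in the median; the counts compare one setting with the other and give no verdict on the continuum model. For this pair the rule is off by 0.6 kcal/mol, a miss within the 0.8 kcal/mol that covers eight pairs in ten; in the gas phase as in the conductor-like model of acetonitrile, the lower reaction energy belongs to the dimethoxymethyl member.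

How often such an estimate holds was counted on some computed cases of the class; for further cases it may hold less often.

The gas-phase reaction energies are better taken from ωB97M-V/def2-TZVP, which on the same geometries gives -33.1 kcal/mol for the dimethoxymethyl member and -31.6 kcal/mol for the 2-pyridyl member. In acetonitrile, by the same solvent shifts as above, they become -29.3 kcal/mol for the dimethoxymethyl member and -28.4 kcal/mol for the 2-pyridyl member, so there the two reaction energies are too close to rank.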